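At the reactant end of the path stand two separate molecules. The reaction as drawn is `O=[N+]([O-])c1ccc([N:8]=[N+:7]=[N-:5])cc1.C1C[CH:1]=[CH:9]1>>O=[N+]([O-])c1ccc([N:8]2[N:7]=[N:5][C@H:1]3CC[C@@H:9]23)cc1`. As drawn, from left to right, this step is a 1,3-dipolar cycloaddition of an azide to an alkene.

One molecule is a benzene ring with two groups opposite each other on the ring: a nitro group and a chain of three nitrogen atoms. N8 is the atom of the chain bonded to the ring, N7 stands in the middle with a formal positive charge, and N5 is the terminal atom with a formal negative charge. In the drawing N8 is doubly bonded to N7, and N7 doubly bonded to N5. The other molecule is a ring of four carbon atoms with one double bond, C1-C9; the two remaining ring carbons are methylene groups, each bonded to one alkene carbon.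

Set the two sides of the drawing against each other. Two bonds form: N8-C9 and N5-C1. They join the ends of the nitrogen chain to the two alkene carbons, so a new ring of five atoms closes, made of N8, N7, N5, C1 and C9, and it shares C9-C1 with the four-membered ring. C9-C1 drops to a single bond, and N8-N7 drops to a single bond. In the product N8 still carries the benzene ring, and N7 and N5 are joined by a double bond, with the formal charges of the chain gone. What is open is how the energy and the two new bonds run between these two drawings.

To follow that, the terms have to be fixed. The setting, unless another is named: electronic energy, B3LYP-D3(BJ)/def2-SVP, the gas phase, with a barrier measured from the complex of the two partners. By bond order is meant the Wiberg bond order in the IAO basis, by charge the IAO charge. How far apart are N8 and C9, and N5 and C1, at a point on the climb? At 24% of the stretch of the path in which the bonds change, the electronic energy at B3LYP-D3(BJ)/def2-SVP in the gas phase is 15.3 kcal/mol above the complex of the two partners, with N8-C9 at 2.37 Å (bond order 0.14), N5-C1 at 2.34 Å (0.17).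

Where does the transition state lie? 40% of the stretch of the path in which the bonds change lies before the transition state. And how far have N8-C9 and N5-C1 come there? Early or late is judged here by the bond orders: on average the two forming bonds have come 32% of their way at the transition state (early under 40%, late over 60%), which makes it early; the place on the way, in per cent of the stretch, is a second measure. The path runs in one stage.

How high is the transition state over the complex? In the calculation the step has a barrier that comes to 17.3 kcal/mol above the complex of the two partners, in electronic energy at B3LYP-D3(BJ)/def2-SVP in the gas phase. Beside it stands a barrier that comes to 22.6 kcal/mol above the complex of the two partners, in electronic energy at ωB97M-V/def2-TZVP//B3LYP-D3(BJ)/def2-SVP in the gas phase.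

What lengths and bond orders do N8-C9 and N5-C1 reach on the product side of the transition state? At 97% of the stretch of the path in which the bonds change, the electronic energy at B3LYP-D3(BJ)/def2-SVP in the gas phase is 18.0 kcal/mol below the complex of the two partners, with N8-C9 at 1.64 Å (bond order 0.87), N5-C1 at 1.51 Å (0.96). The point at 97% of that stretch is not the path's end: its energy stands 13.0 kcal/mol above the minimum at the product end of the path. For the whole step the calculation gives a reaction energy that comes to -31.0 kcal/mol between the minima at the two ends of the path, in electronic energy at B3LYP-D3(BJ)/def2-SVP in the gas phase.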